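In `C/[N+:9]([O-:1])=[N:4]/C(F)(F)F`, N9 carries a methyl group and the oxygen O1, and a double bond joins N9 to N4, which carries the trifluoromethyl group. N9 has a formal positive charge and O1 a formal negative one. In `[CH2:5]=[CH:8]OC`, the methoxy group stands on C8, and C5 is the methylene end of the double bond.

Which bonds must change on the way to `CO[C@@H:8]1[CH2:5][O:1][N:9](C)[N:4]1C(F)(F)F`? N4-C8 and O1-C5 form. N4-N9 drops to a single bond, and C8-C5 drops to a single bond. The product holds a five-membered ring of C8, N4, N9, O1 and C5.

What structures do the energies rest on? The saddle point of this step is exo, and there the reacting atoms form a ring of five atoms. It and the minima on both sides were optimised at B3LYP-D3(BJ)/def2-SVP, and every other level here is a single point on those structures.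

How high is the barrier at each level? For the energies, energies are given in electronic energy at B3LYP-D3(BJ)/def2-SVP in the gas phase, unless something else is named, and a barrier is counted from the separated molecules. The reactants face a barrier in electronic energy above the separated molecules at B3LYP-D3(BJ)/def2-SVP in the gas phase that comes to 20.4 kcal/mol. The first single point gives a barrier in electronic energy above the separated molecules at M06-2X/6-31G(d)//B3LYP-D3(BJ)/def2-SVP in the gas phase that comes to 22.5 kcal/mol. The next single point, with the same functional on another basis set, gives a barrier in electronic energy above the separated molecules at M06-2X/def2-TZVP//B3LYP-D3(BJ)/def2-SVP in the gas phase that comes to 28.7 kcal/mol. The last single point, with another functional on that basis set, gives a barrier in electronic energy above the separated molecules at PBE0-D3(BJ)/def2-TZVP//B3LYP-D3(BJ)/def2-SVP in the gas phase that comes to 26.1 kcal/mol.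

What reaction energy goes with each level? The step has a -23.5 kcal/mol reaction energy in electronic energy between the separate, relaxed molecules of the two sides at B3LYP-D3(BJ)/def2-SVP in the gas phase. The single points, in the same order, start with a -34.4 kcal/mol reaction energy in electronic energy between the separate, relaxed molecules of the two sides at M06-2X/6-31G(d)//B3LYP-D3(BJ)/def2-SVP in the gas phase. Then comes a -27.1 kcal/mol reaction energy in electronic energy between the separate, relaxed molecules of the two sides at M06-2X/def2-TZVP//B3LYP-D3(BJ)/def2-SVP in the gas phase. The series ends with a -23.8 kcal/mol reaction energy in electronic energy between the separate, relaxed molecules of the two sides at PBE0-D3(BJ)/def2-TZVP//B3LYP-D3(BJ)/def2-SVP in the gas phase.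

How large is each shift of the barrier against the level of the optimised structures? Going from B3LYP-D3(BJ)/def2-SVP to M06-2X/6-31G(d)//B3LYP-D3(BJ)/def2-SVP, in electronic energy in the gas phase, raises the barrier, counted from the separated molecules, by 2.1 kcal/mol. Then, going from B3LYP-D3(BJ)/def2-SVP to M06-2X/def2-TZVP//B3LYP-D3(BJ)/def2-SVP, in electronic energy in the gas phase, raises the barrier, counted from the separated molecules, by 8.3 kcal/mol. Finally, going from B3LYP-D3(BJ)/def2-SVP to PBE0-D3(BJ)/def2-TZVP//B3LYP-D3(BJ)/def2-SVP, in electronic energy in the gas phase, raises the barrier, counted from the separated molecules, by 5.6 kcal/mol.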